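Two bonds to make in `[CH2:7]=[N+:9]=[N-:3].CCC[C:1]#[C:4]C>>CCC[C:1]1=[C:4](C)[CH2:7][N:9]=[N:3]1`: C7-C4 and N3-C1. Nothing on the drawing breaks outright. C7-N9 is drawn double on the left and single on the right, C4-C1 triple on the left and double on the right. N9-N3 is drawn double on both sides.

Reading the partners: `[CH2:7]=[N+:9]=[N-:3]` is a diazo compound with a methylene carbon C7 bonded to the central nitrogen N9, which carries the formal plus charge, and a terminal nitrogen N3 with the formal minus charge. `C[C:4]#[C:1]CCC` is an internal alkyne whose two triple-bonded carbons carry different groups: C4 has a methyl group, C1 a propyl chain. Each new bond joins one end of the three-atom chain C7, N9, N3 to one carbon of the triple bond. N9 itself picks up no new partner.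

In `CCC[C:1]1=[C:4](C)[CH2:7][N:9]=[N:3]1` the formal charges are gone, and the ring has five atoms: C1, C4, C7, N9, N3. The ring's double bonds lie at C1-C4 and N9-N3. The methyl group stays on C4 and the propyl chain on C1, and C7 keeps its two hydrogens as a ring methylene between C4 and N9. So the drawing pairs C7 with the methyl-bearing carbon and N3 with the propyl-bearing carbon.

The step drawn here, read from left to right, is a 1,3-dipolar cycloaddition of a diazo compound to an alkyne.

Open for me: how high the path goes and where along it the top lies. Note to self on the numbers: the setting, unless another is named: electronic energy, B3LYP-D3(BJ)/def2-SVP, the gas phase, with a barrier measured from the complex of the two partners. Likewise, the bond orders are of Wiberg's kind, in the IAO basis and the charges are IAO charges.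

I watch C7-C4 and N3-C1 along the path, and once 4% of the stretch of the path in which the bonds change lies behind, the electronic energy at B3LYP-D3(BJ)/def2-SVP in the gas phase has come to 14.2 kcal/mol above the complex of the two partners; C7-C4 measures 2.60 Å (bond order 0.07), N3-C1 measures 2.58 Å (0.06).

Where does the transition state lie? The transition state comes at 30% of the stretch of the path in which the bonds change.

How high does it stand? The calculation finds a barrier of 21.1 kcal/mol above the complex of the two partners, in electronic energy at B3LYP-D3(BJ)/def2-SVP in the gas phase. Right beside it goes a barrier of 22.9 kcal/mol above the complex of the two partners, in electronic energy at ωB97M-V/def2-TZVP//B3LYP-D3(BJ)/def2-SVP in the gas phase.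

Is this transition state early or late? Early or late is judged here by the bond orders: on average the two forming bonds have come 26% of their way at the transition state (early under 40%, late over 60%), which makes it early; the place on the way, in per cent of the stretch, is a second measure. The path runs in one stage.

Back on C7-C4 and N3-C1, once 49% of the stretch of the path in which the bonds change lies behind, the electronic energy at B3LYP-D3(BJ)/def2-SVP in the gas phase has come to 13.6 kcal/mol above the complex of the two partners; C7-C4 measures 1.98 Å (bond order 0.62), N3-C1 measures 2.16 Å (0.49).

The point at 49% of that stretch is not the path's end: its energy stands 62.1 kcal/mol above the minimum at the product end of the path. For the step as a whole, the computed value is a -48.5 kcal/mol reaction energy between the minima at the two ends of the path, in electronic energy at B3LYP-D3(BJ)/def2-SVP in the gas phase.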